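Draw out `CC(C)O[C:8]([CH2:9][CH2:6][CH:2]=[CH2:5])=[CH2:4]` and the one group of note is the isopropoxy group, whose oxygen sits on C8. That same carbon carries the methylene end C4 through a double bond and the chain carbon C9 through a single bond. From C9 the chain runs through C6 to C2, and C2 holds a double bond to the methylene end C5. Nothing but hydrogen sits on C4, C9, C6, C2 or C5.

The whole change reads `CC(C)O[C:8]([CH2:9][CH2:6][CH:2]=[CH2:5])=[CH2:4]>>CC(C)O[C:8](=[CH2:9])[CH2:4][CH2:5][CH:2]=[CH2:6]`. C5-C4 forms and C6-C9 breaks. C9-C8 rises to a double bond, C2-C6 rises to a double bond, C5-C2 drops to a single bond and C8-C4 drops to a single bond. What comes out is `C=CCCC(=C)OC(C)C`, the very molecule that went in, with its atoms swapped round: the isopropoxy group stands on C8 as before, now beside a methylene end at C9.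

The fork here lies in shape and not in bonds. Both paths share the one list of bonds given above. The atoms C4, C8, C9, C6, C2 and C5 form a ring of six atoms at the transition state, and the calculation follows that ring in two shapes: a boat on one path and a chair on the other.

The forecaster reasoned that no substituent on the chain would tip the choice of shape. It argued that the oxygen on C8 would lower both barriers about equally. The forecaster thought that the boat would press C8 and C2 face to face, and that this contact would be repulsive. The forecaster expected that the boat would also suffer eclipsing along the partly made bonds. The forecaster reasoned that the chair would avoid that contact. The forecaster expected that the chair path would have the lower barrier. It guessed that the gap would be about the size seen for a bare hexadiene array, trimmed slightly by the oxygen.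

Barriers are counted from the reactant at its lowest located minimum; unless something else is named they are given in electronic energy, in the gas phase, at ωB97M-V/def2-TZVP//B3LYP-D3(BJ)/def2-SVP. On the two barriers, the blind forecast that the chair path would have the lower barrier holds: the barrier in electronic energy above the reactant at its lowest located minimum at ωB97M-V/def2-TZVP//B3LYP-D3(BJ)/def2-SVP in the gas phase on the chair path, 40.6 kcal/mol, is lower than that on the boat path, 46.3 kcal/mol. The blind forecast of 6.0 kcal/mol for the gap by which the chair path would lie below the other, both barriers taken in electronic energy above the reactant at its lowest located minimum at ωB97M-V/def2-TZVP//B3LYP-D3(BJ)/def2-SVP in the gas phase, came out 0.3 kcal/mol too large, which counts as a hit.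

Reactant and product are one molecule here. Across each path from end to end, the reaction energy in electronic energy between the separate, relaxed molecules of the two sides at ωB97M-V/def2-TZVP//B3LYP-D3(BJ)/def2-SVP in the gas phase on the boat path, 0.0 kcal/mol, and that on the chair path, 0.0 kcal/mol, are about the same. Now for the two ring shapes head to head. In the calculation, the chair path is favoured over the boat path, of the paths computed, and the barrier in electronic energy above the reactant at its lowest located minimum at ωB97M-V/def2-TZVP//B3LYP-D3(BJ)/def2-SVP in the gas phase of the chair path lies 5.7 kcal/mol below that of the boat path.

Where do the two transition states differ? The bonds are the place to look. The bond orders are of Wiberg's kind, in the IAO basis, at B3LYP-D3(BJ)/def2-SVP. The transition state is central in both paths. The two paths are about the same in the mean share of their change in bond order that the two forming and breaking bonds have made, the share of its change in bond order that C5-C4 has made and the synchronicity, all at the transition state.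

The bond to look at next is the one that breaks. How far has C6-C9 gone on each path by the time the ring reaches its transition state? Set side by side, the share of its change in bond order that C6-C9 has made at the chair transition state, 47%, is smaller than that at the boat transition state, 56%.

A second pair of barriers comes from the geometry calculations themselves, and the barrier in electronic energy above the reactant at its lowest located minimum at B3LYP-D3(BJ)/def2-SVP in the gas phase on the chair path, 35.5 kcal/mol, is lower than that on the boat path, 40.6 kcal/mol.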